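`C[N+:8](=[CH2:6])[N-:9]C(=O)c1ccccc1.CS[C:2]#[CH:3]>>CS[C:2]1=[CH:3][CH2:6][N:8](C)[N:9]1C(=O)c1ccccc1`

`C[N+:8](=[CH2:6])[N-:9]C(=O)c1ccccc1.FC(F)(F)[C:2]#[CH:3]>>C[N:8]1[CH2:6][CH:3]=[C:2](C(F)(F)F)[N:9]1C(=O)c1ccccc1`

The pair shown is made of two reactions of a single class: from left to right as drawn, a 1,3-dipolar cycloaddition of an azomethine imine to an alkyne each time.

The same azomethine imine stands on the left-hand side of both reactions. Its methylene carbon, C6, is double-bonded to N8, which carries a methyl group and the formal plus charge; N8 is singly bonded to N9, which carries a benzoyl group and the formal minus charge. Beside it stands a terminal alkyne, with C3 as the end that carries hydrogen and C2 as the inner carbon. Each right-hand side is one molecule without formal charges, and it contains a five-membered ring. That ring runs C2, C3, C6, N8, N9 and back to C2. The right-hand side has two bonds that the left-hand side lacks: C6-C3 is a new bond, and N9-C2 is a new bond. No link between two atoms is gone as drawn. C6-N8 drops to a single bond, and C3-C2, a triple bond on the left, is a double bond on the right. The one group that is changed sits on the alkyne: in the methylthio member, C2 carries a methylthio group through its sulfur; in the trifluoromethyl member, it carries a trifluoromethyl group through that group's carbon. On the left-hand side the group is on C2, an atom whose bonds change. On the right-hand side it is still on C2, now a ring carbon bonded to N9.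

Neither kind of energy has structures of its own: structures and harmonic frequencies are those of B3LYP-D3(BJ)/def2-SVP; only the kind of energy changes; level and medium stay B3LYP-D3(BJ)/def2-SVP and the gas phase; either member's reaction energy is a difference between the separate, relaxed molecules of the two sides: right-hand side less left-hand side; a difference of 1.0 kcal/mol or less is too close to call; above that, the lower reaction energy is the more negative or less positive one; each free energy is that of ideal gases at 1 atm and 298.15 K; a product that is one molecule has less free motion than the two reactants had, and only the free energy counts that loss of entropy.

In electronic energy the methylthio member shows a reaction energy of -59.2 kcal/mol, the trifluoromethyl member one of -62.5 kcal/mol; the two differ by 3.3 kcal/mol, with the trifluoromethyl member the lower.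

In free energy the reaction energy of the methylthio member is -41.5 kcal/mol and that of the trifluoromethyl member -45.4 kcal/mol: a difference of 3.9 kcal/mol, and the trifluoromethyl member lies lower.

The difference, the trifluoromethyl member's reaction energy less the methylthio member's, is what a formal exchange would cost or give: the trifluoromethyl member's reaction forwards together with the methylthio member's backwards.

As the kind of energy changes, the methylthio member's reaction energy shifts by +17.7 kcal/mol, the trifluoromethyl member's by +17.1 kcal/mol; the difference reads -3.3 kcal/mol in electronic energy and -3.9 kcal/mol in free energy and so changes by 0.6 kcal/mol.

In this class, where 79 pairs of 92 reactions are counted, the median sizes are 17.6 kcal/mol for the shift of a reaction energy and 0.7 kcal/mol for the change of a difference; in eight pairs out of ten the change stays at 1.1 kcal/mol or less; of 55 pairs with a lower member in electronic energy, that member is still the lower in free energy in 54, the other one in none, and the call is too close in 1; this pair was itself counted.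

Given a further pair from this class, the difference in free energy can be put equal to the one in electronic energy, a rule that is off by 1.1 kcal/mol or less eight times out of ten; the ranking is kept in 54 of 55 ranked pairs; for a single reaction energy the median shift is 17.6 kcal/mol, two times the difference's 0.7 kcal/mol or more; the counts compare one setting with the other and give no verdict on the harmonic treatment.

The rule, applied to this pair, misses by 0.6 kcal/mol, within the 1.1 kcal/mol allowed; in electronic energy as in free energy, the lower reaction energy belongs to the trifluoromethyl member.

How often such an estimate holds was counted on some computed cases of the class; for further cases it may hold less often.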